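`Cl/[CH:2]=[CH:8]/[CH:6]=[CH2:3].COC(=O)[CH:4]=[CH2:5]`

Six atoms make up the ring in which the bonds change: C2, C8, C6 and C3 from the diene, C4 and C5 from the alkene of the ester partner. A synthetic chemist reads that ring before anything else, and all five members share it. The chloro member can serve as the drawing: `Cl/[CH:2]=[CH:8]/[CH:6]=[CH2:3].COC(=O)[CH:4]=[CH2:5]>>COC(=O)[C@H:4]1[CH2:3][CH:6]=[CH:8][C@@H:2](Cl)[CH2:5]1`. Its diene is `C=C/C=C/Cl` and its partner is `C=CC(=O)OC`, and every member uses this partner.

C3-C4 forms and C2-C5 forms, and these two new bonds turn the open pieces into a ring. In the same step, C6-C8 rises to a double bond. C3-C6 drops to a single bond, C8-C2 drops to a single bond, and C4-C5 drops to a single bond. No bond breaks outright.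

Now the ends of the two reacting pieces. C3 is a bare methylene end in every diene, and C5 is a methylene end in the partner. C4 carries the ester group, and C2 carries the group that varies. C5 is bonded to both C2 and C4 in the product, so the varied group and the ester group stand on ring carbons one atom apart.

What differs from member to member is that one group on C2, and it stands directly on a reacting atom, one of the two diene carbons that take up a new bond. The acetoxy member starts from `[CH2:3]=[CH:6]/[CH:8]=[CH:2]/OC(C)=O`, the cyano member from `[CH2:3]=[CH:6]/[CH:8]=[CH:2]/C#N`, the methyl member from `[CH2:3]=[CH:6]/[CH:8]=[CH:2]/C` and the methylthio member from `[CH2:3]=[CH:6]/[CH:8]=[CH:2]/SC`. Sorted by the atom joined to C2, there is chlorine in the chloro member, oxygen in the acetoxy member and sulfur in the methylthio member. The cyano and methyl members both have carbon there, though the cyano carbon carries a triple bond to nitrogen and the methyl carbon carries three hydrogens.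

What does a change at that one atom do to the height of the barrier? And which other quantity changes from member to member along with it?

Before the numbers, a word on how they are counted: the level is ωB97M-V/def2-TZVP//B3LYP-D3(BJ)/def2-SVP in the gas phase and the energies are given in electronic energy, unless something else is named; a barrier is counted from the separated molecules. Start with the groups that join C2 through chlorine and oxygen: the barrier in electronic energy above the separated molecules at ωB97M-V/def2-TZVP//B3LYP-D3(BJ)/def2-SVP in the gas phase for the chloro member, 17.3 kcal/mol, is higher than that for the acetoxy member, 15.8 kcal/mol. Then the two groups with carbon on C2: the barrier in electronic energy above the separated molecules at ωB97M-V/def2-TZVP//B3LYP-D3(BJ)/def2-SVP in the gas phase for the cyano member, 17.4 kcal/mol, and that for the methyl member, 17.3 kcal/mol, are about the same. The methylthio group brings a barrier of 16.8 kcal/mol in electronic energy above the separated molecules at ωB97M-V/def2-TZVP//B3LYP-D3(BJ)/def2-SVP in the gas phase for the methylthio member. For the whole set the calculation has a range of 1.6 kcal/mol between the lowest and the highest value of the barrier in electronic energy above the separated molecules at ωB97M-V/def2-TZVP//B3LYP-D3(BJ)/def2-SVP in the gas phase in the series.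

Does the reaction energy change along with the barrier? Every member ends with a new ring and a new double bond at C6-C8.

In rising order of the reaction energy in electronic energy between the separate, relaxed molecules of the two sides at ωB97M-V/def2-TZVP//B3LYP-D3(BJ)/def2-SVP in the gas phase: the acetoxy member, -47.7 kcal/mol, and the chloro member, -47.5 kcal/mol, about the same; the methylthio member, -45.6 kcal/mol, and the methyl member, -45.2 kcal/mol, about the same; the cyano member, -44.0 kcal/mol.

How far has the ring closure come at the saddle point? Bond orders are Wiberg bond orders in the IAO basis and charges are IAO charges, at B3LYP-D3(BJ)/def2-SVP. In the calculation, the transition state is early in all five members.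

How long are the two new bonds there? C3-C4 at the transition state of the chloro member, 2.35 Å, is longer than C2-C5, 2.15 Å, and C2-C5 at the transition state of the acetoxy member, 2.15 Å, is shorter than C3-C4, 2.33 Å. For the two groups with carbon on C2, the optimised structures have 2.28 Å for C3-C4 and 2.20 Å for C2-C5 at the transition state of the cyano member and 2.37 Å for C3-C4 and 2.14 Å for C2-C5 at the transition state of the methyl member. The methylthio group gives 2.27 Å for C3-C4 and 2.17 Å for C2-C5 at the transition state of the methylthio member.

Now the charge on C2, the carbon that carries the group. In rising order of the charge on C2 at the transition state: the methylthio member, -0.22 e; the cyano member, -0.17 e; the chloro member, -0.12 e; the methyl member, -0.09 e; the acetoxy member, 0.07 e. C5 is the atom that C2 bonds to, and the optimised structures carry a charge of -0.27 e on C5 at the transition state of the acetoxy member and a charge of -0.24 e on C5 at the transition state of the cyano member.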